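Student: How close can somebody get to the barrier and the transition state of this step from the structures alone?

Tutor: Let us start with what the forecaster could see, and what it could not. It had the structures, the bonds that change, the level, the medium and the question, and it had no number of the calculation. Here is the step as drawn: `F[C:4](/[CH:3]=[CH:8]/CCCC[CH:7]=[CH2:2])=[CH2:5]>>F[C:4]1=[CH:3][C@@H:8]2CCCC[C@H:7]2[CH2:2][CH2:5]1`.

As drawn, from left to right, this step is an intramolecular Diels-Alder reaction.

Now read the labels slowly. The chain C5, C4, C3, C8 holds two double bonds, C4-C5 and C8-C3, and the fluorine sits on C4. At the far end of the molecule lies a third double bond, C7-C2, with C2 as a methylene end. Four methylene groups link C8 to C7. Two bonds form, C8-C7 and C5-C2. In the same step C3-C4 rises to a double bond, while C4-C5, C8-C3 and C7-C2 each drop to a single bond. The product has two six-membered rings that share C8 and C7. On this path the ring fusion is trans at the saddle point.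

From there the forecaster started on the height of the barrier. The forecaster judged the net electronic effect of the fluorine on reactivity to be weak. It reasoned that the alkene at C7 and C2 offers no strong electronic push, so the barrier should stay close to that of a plain hydrocarbon case. The forecaster expected the tether to give some help by holding the reacting ends near each other. The forecaster reasoned that the fluorine would polarise the chain toward C5. It expected C5-C2 to be the shorter of the two forming bonds at the saddle point. It expected C8-C7 to be the longer one, with the tether on both of its carbons. The forecaster concluded that the transition state would be central.

Now for the calculation, and the energies need one convention. What follows is electronic energy at ωB97M-V/def2-TZVP on geometries from B3LYP-D3(BJ)/def2-SVP in the gas phase, with each barrier counted from the minimum at the reactant end of the path, wherever nothing else is named.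

For the climb itself, one set of structures, the saddle point and the minima on both sides as optimised at B3LYP-D3(BJ)/def2-SVP, gives a barrier in electronic energy above the minimum at the reactant end of the path in the gas phase of 17.9 kcal/mol at B3LYP-D3(BJ)/def2-SVP, 21.3 kcal/mol at M06-2X/6-31G(d), 18.0 kcal/mol at PBE0-D3(BJ)/def2-TZVP, 25.1 kcal/mol at ωB97X-D/def2-TZVP and 24.1 kcal/mol at ωB97M-V/def2-TZVP. The blind forecast of 23.0 kcal/mol for the barrier in electronic energy above the minimum at the reactant end of the path at ωB97M-V/def2-TZVP//B3LYP-D3(BJ)/def2-SVP in the gas phase proved 1.1 kcal/mol too low, which counts as a hit. Over the entire step, the calculation gives a -47.8 kcal/mol reaction energy at ωB97M-V/def2-TZVP//B3LYP-D3(BJ)/def2-SVP in the gas phase, in electronic energy, between the minima at the two ends of the path.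

Next we can look at the saddle point, one new bond at a time. The optimised structure has C8-C7 at 2.30 Å at the transition state. The forecast of 2.38 Å for C8-C7 proved 0.08 Å too long, which counts as a hit. Turning to the other new bond, the same structure has C5-C2 at 2.25 Å. The forecast of 2.22 Å for C5-C2 proved 0.03 Å too short, which counts as a hit. For comparison, the rings close with C8-C7 at 1.54 Å at the product end of the path and C5-C2 at 1.53 Å.

That leaves the look of the transition state, and here we need bond orders. The bond orders are of Wiberg's kind, in the IAO basis and the charges are IAO charges, at B3LYP-D3(BJ)/def2-SVP. The two new bonds carry a bond order of 0.32 for C8-C7 at the transition state and a bond order of 0.36 for C5-C2. Among the bonds already present, the calculation has a bond order of 1.51 for C8-C3, a bond order of 1.48 for C4-C5 and a bond order of 1.55 for C7-C2. Beside these stands a bond order of 1.33 for C3-C4. C8-C7 has made 33% of its change in bond order, and C5-C2 has made 36% of its change in bond order. The two forming bonds have made 34% of their change in bond order on average. The path runs in one stage, with a synchronicity of 0.95 at the transition state. The blind forecast that the transition state would be central does not hold: the saddle point is early.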